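`[H]/[N:1]=[CH:5]/[CH2:9][CH3:10].C[C-:2]=[NH2+:8]`

Student: How high is the barrier of this step, and how does the number depend on the level at which it is evaluated?

Tutor: Start with the bonds, and leave the energies until the structures have been read. Three bonds form: C9-C2, C5-C10 and N1-H8. Two bonds break: C9-C10 and N8-H8. The starting molecules are `[H]/[N:1]=[CH:5]/[CH2:9][CH3:10]` and `C[C-:2]=[NH2+:8]`, and the product is `[H]/[N:8]=[C:2](\C)[CH2:9][CH:5]([NH2:1])[CH3:10]`. Read what that means atom by atom. In the imine, C5 carries an ethyl group made of C9 and C10. The methyl carbon C10 leaves C9 and ends up on C5. The methylene carbon C9 stays on C5 and takes up C2 of the other molecule, which is drawn with a negative formal charge on C2 and a positive one on N8. The hydrogen H8 passes from N8 to N1, and C5-N1 drops to a single bond, so that N1 becomes an amino nitrogen in the product. All of this is written as one step with one saddle point.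

How high does that saddle point lie? A convention is needed before any value appears: energies are given in electronic energy at B3LYP-D3(BJ)/def2-SVP in the gas phase, unless something else is named, and a barrier is counted from the separated molecules. The geometry's own level yields a barrier in electronic energy above the separated molecules at B3LYP-D3(BJ)/def2-SVP in the gas phase that comes to 52.8 kcal/mol.

What part does the dispersion term play in that value? Here at B3LYP-D3(BJ)/def2-SVP, in electronic energy, the D3(BJ) dispersion term lowers the barrier, counted from the separated molecules, by 5.4 kcal/mol. With that term left out, the single points yield a barrier in electronic energy above the separated molecules at B3LYP/def2-SVP//B3LYP-D3(BJ)/def2-SVP in the gas phase that comes to 58.3 kcal/mol.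

What does the remaining level say? For it the result is a barrier in electronic energy above the separated molecules at ωB97M-V/def2-TZVP//B3LYP-D3(BJ)/def2-SVP in the gas phase that comes to 63.5 kcal/mol. As for the shift against the geometry's own level, going from B3LYP-D3(BJ)/def2-SVP to ωB97M-V/def2-TZVP//B3LYP-D3(BJ)/def2-SVP, in electronic energy in the gas phase, raises the barrier, counted from the separated molecules, by 10.7 kcal/mol.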